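Here is the step as drawn: `Br[c:8]1[cH:3][cH:9]o[cH:2]1.O=C1C=C(Cl)C(=O)[CH:5]=[CH:1]1>>O=C1C=C(Cl)C(=O)[C@H:5]2[C@H:2]3O[C@H:9]([CH:3]=[C:8]3Br)[C@@H:1]12`. The forecaster reasoned straight away that the ring with the oxygen in it would make a poor diene, because forming the new bonds would cost that ring its special stabilization. As drawn, from left to right, this step is a Diels-Alder reaction. Partner A is `Br[c:8]1[cH:3][cH:9]o[cH:2]1`, which bears C2, C3, C8 and C9, and partner B is `O=C1[CH:1]=[CH:5]C(=O)C(Cl)=C1`, which bears C1 and C5.

Read the drawing atom by atom. In partner A the oxygen joins C2 and C9. C8 carries the bromine and is joined to C2 and C3, and C3 is joined to C9. In partner B, C1 and C5 are the two carbons of the ring double bond that carries only hydrogens, each of them next to a carbonyl group, and the chlorine stands on the other ring double bond. Two bonds form, C9-C1 and C2-C5, and they close a new ring of six carbons. C1-C5, C9-C3 and C8-C2 each drop to a single bond, and C3-C8 rises to a double bond. In the product the oxygen bridges C2 and C9, the bromine remains on C8, and the chlorine-bearing double bond of partner B is left as it was drawn.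

The forecaster reasoned that the two carbonyl groups would prepare partner B well for the reaction. It also thought the chlorine would draw away further electron density. Even so, the forecaster expected the barrier to stand above that of an ordinary cyclic diene meeting the same kind of partner. The bromine should make the two ends of the diene unequal. The forecaster reasoned that C9 would be the more nucleophilic end, probably mistakenly, since that end is more likely C2, next to the bromine-bearing carbon. It therefore expected C9-C1 to be shorter than C2-C5 at the transition state, with both lengths a little above the usual range for such a structure. The forecaster thought the step would be only weakly exothermic, and that this would pull the transition state toward the product side. The forecaster concluded that the transition state would be central.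

Now to the calculation. The setting, unless another is named: electronic energy, ωB97M-V/def2-TZVP//B3LYP-D3(BJ)/def2-SVP, the gas phase, with a barrier measured from the separated molecules. This step's numbers are for its exo transition state, which lies above the endo one. The saddle point between the two sides has a single imaginary frequency of 500i cm-1. How high does the path climb to reach it? The calculation gives a 14.1 kcal/mol barrier in electronic energy above the separated molecules at ωB97M-V/def2-TZVP//B3LYP-D3(BJ)/def2-SVP in the gas phase. The blind forecast of 17.5 kcal/mol for the barrier in electronic energy above the separated molecules at ωB97M-V/def2-TZVP//B3LYP-D3(BJ)/def2-SVP in the gas phase came out 3.4 kcal/mol too high. For the step from end to end, the computed figure is a reaction energy of -14.3 kcal/mol in electronic energy between the separate, relaxed molecules of the two sides at ωB97M-V/def2-TZVP//B3LYP-D3(BJ)/def2-SVP in the gas phase.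

Next come the frontier orbitals of the two partners. The calculation places the HOMO of partner A at -6.5 eV at B3LYP-D3(BJ)/def2-SVP and the LUMO of partner B at -3.9 eV at B3LYP-D3(BJ)/def2-SVP. The gap from the HOMO of partner B to the LUMO of partner A at B3LYP-D3(BJ)/def2-SVP, 7.6 eV, is larger than the gap from the HOMO of partner A to the LUMO of partner B at B3LYP-D3(BJ)/def2-SVP, 2.6 eV. Bond orders are Wiberg bond orders in the IAO basis and charges are IAO charges, at B3LYP-D3(BJ)/def2-SVP. Partner A has given up 0.20 e of charge at the transition state, and partner B has taken up 0.20 e of charge at the transition state.

What does the saddle point look like in terms of the new bonds? The optimised structure has C9-C1 measuring 2.11 Å at the transition state, against C9-C1 measuring 1.58 Å at the product end of the path. The blind forecast of 2.20 Å for C9-C1 at the transition state came out 0.09 Å too long, which counts as a hit. The second new bond comes in with C2-C5 measuring 2.06 Å, against C2-C5 measuring 1.58 Å at the product end of the path. The blind forecast of 2.32 Å for C2-C5 at the transition state came out 0.26 Å too long. C2-C5 at the transition state, 2.06 Å, is shorter than C9-C1, 2.11 Å. The motion across the saddle point involves both of them: C9-C1 makes up 45% of the stretching of the two forming bonds in the imaginary mode, and C2-C5 makes up 55% of the stretching of the two forming bonds in the imaginary mode.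

Bond orders give the other view of the same structure. The new bonds stand at C9-C1 with a bond order of 0.44 at the transition state and C2-C5 with a bond order of 0.47. Inside partner A the calculation has C3-C8 with a bond order of 1.56, C9-C3 with a bond order of 1.24 and C8-C2 with a bond order of 1.20. Partner B contributes C1-C5 with a bond order of 1.31. At the transition state, C2-C5 and C9-C1 are about equally far along. Along the path the bonds change in one stage. Across the pair, the two forming bonds have made 49% of their change in bond order on average at the transition state. The blind forecast that the transition state would be central holds: the transition state is central.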